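`C[C:6]#[N+:9][N-:8][CH:5]=[O:3]`

At what distance between O3 and C6 does this open chain pass its transition state, and how high does that point stand? The step is drawn as `C[C:6]#[N+:9][N-:8][CH:5]=[O:3]>>C[c:6]1[n:9][n:8][cH:5][o:3]1`. The step drawn here, read from left to right, is a ring closure of an N-acyl nitrile imine to a 1,3,4-oxadiazole.

Along the left side, C6 bears a methyl group and is joined by a triple bond to N9, which carries a formal positive charge. N9 is bonded to N8, which carries a formal negative charge. N8 is bonded to C5, and C5 bears one hydrogen and a double bond to O3. The two ends of the chain are thus O3 and C6, with C5, N8 and N9 between them, and the ring closes within one molecule. The product `C[c:6]1[n:9][n:8][cH:5][o:3]1` is a five-membered ring of one oxygen, two nitrogens and two carbons, and it has no formal charges. The methyl group stays on C6, and the hydrogen stays on C5. One bond forms: C6-O3 closes the ring. In the drawn ring, C5-O3 drops to a single bond, N8-C5 rises to a double bond and C6-N9 drops to a double bond.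

The drawing leaves several matters open. How close have O3 and C6 come at the saddle point? How far has the new bond grown there, and how far have the bonds of the chain changed with it? Has charge moved at the two atoms that meet?

The optimised structure shows C6-O3 at 2.33 Å at the transition state, and the path arrives at C6-O3 at 1.36 Å at the product end of the path. Here the bond orders are of Wiberg's kind, in the IAO basis and the charges are IAO charges, at B3LYP-D3(BJ)/def2-SVP. C6-O3 has made 15% of its change in bond order at the transition state, with a C6-O3 bond order of 0.21. Along the chain, the same structure carries an N8-C5 bond order of 1.28, a C6-N9 bond order of 2.29 and a C5-O3 bond order of 1.65. For the charges, C6 carries 0.11 e on C6 at the reactant end of the path and 0.19 e on C6 at the transition state. O3 carries -0.47 e on O3 at the reactant end of the path and -0.46 e on O3 at the transition state.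

Where between reactant and product does this saddle point lie, and do the bond changes separate into distinct events along the path? The transition state is early, and along the path the bonds change in one stage.

How high is the climb to this point? In this account, barriers are counted from the minimum at the reactant end of the path; unless something else is named they are given in electronic energy, in the gas phase, at ωB97M-V/def2-TZVP//B3LYP-D3(BJ)/def2-SVP. The calculation gives a 4.7 kcal/mol barrier in electronic energy above the minimum at the reactant end of the path at ωB97M-V/def2-TZVP//B3LYP-D3(BJ)/def2-SVP in the gas phase. Where does the step end? The ring closure finishes with a -40.3 kcal/mol reaction energy in electronic energy between the minima at the two ends of the path at ωB97M-V/def2-TZVP//B3LYP-D3(BJ)/def2-SVP in the gas phase.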